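A: The forecaster saw the structures, the bonds that change, the level and the medium. It saw no number of the calculation. Here is the step: `CO/[CH:9]=[CH:7]/CCC/[CH:2]=[CH:8]/[CH:1]=[CH:5]/Cl>>CO[C@@H:9]1[C@H:7]2CCC[C@H:2]2[CH:8]=[CH:1][C@H:5]1Cl`

B: What is it?

A: The step drawn here, read from left to right, is an intramolecular Diels-Alder reaction.

B: Read the atoms for me.

A: C9 carries the methoxy group and is double-bonded to C7. C5 carries the chlorine and sits at one end of the diene C2, C8, C1, C5. A chain of three carbons ties C7 to C2. C2-C7 and C5-C9 form. C8-C1 rises to a double bond, while C2-C8, C1-C5 and C7-C9 each drop to a single bond. The product holds a six-membered ring and a five-membered ring that share C2-C7.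

B: How did the forecaster get from there to the two new bonds?

A: It reasoned that the methoxy group would make C7 the nucleophilic end and that C2 would be the better acceptor end. It expected C7 to reach toward C2 first because the short tether would hold the pair close. C5-C9, between the two substituted carbons, was expected to form later and to be the longer contact at the transition state.

B: And the barrier, and the place of the saddle point on the path?

A: The forecaster thought the tether would remove much of the orientational cost. It argued that the three-carbon link would still cost something through the cis ring fusion. The forecaster judged that the match between the methoxy-bearing alkene and the chlorine-bearing diene would be moderate. From those points it guessed a single figure for the barrier. The forecaster pictured the diene as still largely intact in its bond lengths. It concluded that the transition state would sit around the middle of the path.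

B: Now the calculation. What kind of point is this structure?

A: The optimised structure carries a single imaginary frequency of 543i cm-1.

B: How long is C2-C7 there?

A: The calculation has C2-C7 at 2.18 Å at the transition state. The forecast of 2.15 Å for C2-C7 proved 0.03 Å too short, which counts as a hit.

B: And the other forming bond?

A: That contact comes in with C5-C9 at 2.26 Å. The forecast of 2.50 Å for C5-C9 proved 0.24 Å too long.

B: What do the same two bonds reach in the product?

A: The path ends with C2-C7 at 1.55 Å at the product end of the path and C5-C9 at 1.53 Å.

B: How far have the bonds come, judged by electrons and by distance alike?

A: For what comes next, by bond order is meant the Wiberg bond order in the IAO basis, by charge the IAO charge, at B3LYP-D3(BJ)/def2-SVP. The forming bonds show a C2-C7 bond order of 0.41 at the transition state and a C5-C9 bond order of 0.34. Along the diene stand a C8-C1 bond order of 1.42, a C2-C8 bond order of 1.41 and a C1-C5 bond order of 1.45. The alkene bond has a C7-C9 bond order of 1.40. C2-C7 has made 42% of its change in bond order, and C5-C9 has made 35% of its change in bond order. On average the two forming bonds stand at 38% of their change in bond order, with a synchronicity of 0.91 at the transition state. Along the path the bonds change in one stage.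

B: Where on the path does that put the saddle point?

A: The blind forecast that the transition state would be central does not hold: this is an early transition state.

B: Then the energies.

A: What follows is electronic energy at ωB97M-V/def2-TZVP on geometries from B3LYP-D3(BJ)/def2-SVP in the gas phase, with each barrier counted from the minimum at the reactant end of the path, wherever nothing else is named. The step as a whole carries a -36.3 kcal/mol reaction energy in electronic energy between the minima at the two ends of the path at ωB97M-V/def2-TZVP//B3LYP-D3(BJ)/def2-SVP in the gas phase.

B: And the climb to the saddle point?

A: The calculation gives a 31.0 kcal/mol barrier in electronic energy above the minimum at the reactant end of the path at ωB97M-V/def2-TZVP//B3LYP-D3(BJ)/def2-SVP in the gas phase. The blind forecast of 24.0 kcal/mol for the barrier in electronic energy above the minimum at the reactant end of the path at ωB97M-V/def2-TZVP//B3LYP-D3(BJ)/def2-SVP in the gas phase proved 7.0 kcal/mol too low.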